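`Brc1ccc([C:7](c2ccc(Br)cc2)=[O+:1][O-:2])cc1.[OH2:6]`

Two para-bromophenyl rings sit on C7, the central carbon atom of `Brc1ccc([C:7](c2ccc(Br)cc2)=[O+:1][O-:2])cc1`, and the third neighbour of C7 is O1, to which it is double-bonded. O1 carries a formal positive charge and a single bond to the terminal oxygen O2, which carries a formal negative charge and has no hydrogen. The second reactant is a water molecule, `[OH2:6]`, in which the uncharged O6 holds H6 and one further hydrogen atom. The full reaction, with its labels, is `Brc1ccc([C:7](c2ccc(Br)cc2)=[O+:1][O-:2])cc1.[OH2:6]>>Brc1ccc([C:7](c2ccc(Br)cc2)([O:1][OH:2])[OH:6])cc1`. The step drawn here, read from left to right, is an addition of the O-H bond of a single water or alcohol molecule across a carbonyl oxide, computed in the gas phase. The right-hand side is one neutral molecule, `Brc1ccc([C:7](c2ccc(Br)cc2)([O:1][OH:2])[OH:6])cc1`, which contains every atom of the two reactants. Two bonds are new there: C7-O6 joins the water oxygen to the central carbon, and O2-H6 caps the terminal oxygen. O6-H6 is lost, and H6 passes from O6 to O2. C7-O1 drops to a single bond. On the product side C7 has four neighbours, namely O1, O6 and one ring carbon from each of the two aryl groups, and it carries no hydrogen. O6 with its remaining hydrogen is a hydroxyl group on C7, and O1, O2 and H6 make up a hydroperoxy group on the same carbon. O1 and O2 have no formal charge on this side. Reaction energies are differences between the separate, relaxed molecules of the two sides; all energies are electronic energies in the gas phase; one set of geometries, optimised at B3LYP-D3(BJ)/def2-SVP, serves both levels. This step's reaction energy reads -40.5 kcal/mol at B3LYP-D3(BJ)/def2-SVP and -31.4 kcal/mol at B3LYP-D3(BJ)/def2-TZVP: the reaction energy shifts by +9.1 kcal/mol. In this class, with 95 steps counted, the shift has a median of +8.8 kcal/mol, eight of ten from +6.6 kcal/mol to +10.3 kcal/mol; this step, one of those counted, lies inside that span. Given a further step of the class, add 8.8 kcal/mol to its reaction energy at B3LYP-D3(BJ)/def2-SVP to estimate the one at B3LYP-D3(BJ)/def2-TZVP; 2.2 kcal/mol is the margin, as far as that span reaches from the median; the margin tells how well the one level can stand in for the other in this class, not how accurate either is. On this step: -40.5 kcal/mol plus 8.8 kcal/mol gives -31.7 kcal/mol, against -31.4 kcal/mol at B3LYP-D3(BJ)/def2-TZVP; the difference, 0.3 kcal/mol, is inside the margin. B3LYP-D3(BJ)/def2-TZVP puts this step's reaction energy too high: on the same geometries ωB97M-V/def2-TZVP gives -43.1 kcal/mol.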